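In `Fc1ccccc1[C@:3]12O[C@H:2]([CH:9]=[CH:6]1)[C:7](C(F)(F)F)=[C:4]2C(F)(F)F` an oxygen bridge joins C2 and C3, a trifluoromethyl group sits on each of C4 and C7, and C3 bears a 2-fluorophenyl group. In `FC(F)(F)[C:7]1=[C:4](C(F)(F)F)[C@@H:3]2O[C@H:2]1[CH:9]=[CH:6]2` everything is drawn alike except C3, which bears a hydrogen. C2 bears a hydrogen in both structures, and C6 and C9 are joined by a double bond. Both molecules split in the same way, here with the aryl group in place: `Fc1ccccc1[C@:3]12O[C@H:2]([CH:9]=[CH:6]1)[C:7](C(F)(F)F)=[C:4]2C(F)(F)F>>Fc1ccccc1-[c:3]1o[cH:2][cH:9][cH:6]1.FC(F)(F)[C:7]#[C:4]C(F)(F)F`. As drawn, C3-C4 and C2-C7 break, a furan ring remains, and C4 and C7 leave as the two carbons of the alkyne. The changed group stands on C3, an atom that loses a bond, and it stays attached to that atom in the furan.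

What should an aryl group on this bridgehead do? The forecaster reasoned that C3 would move toward the planar carbon of a furan and take on partial unsaturation on the way. It expected the aryl ring to conjugate with that developing character, an option that the tetrahedral reactant would lack. The forecaster argued further that the product would be a conjugated aryl furan and that part of this pull should appear at the transition state already. To the forecaster the hydrogen member would have none of this. The forecaster expected the 2-fluorophenyl member to have the lower barrier, and it guessed a definite size for the gap.

Barriers are counted from the reactant at its lowest located minimum; unless something else is named they are given in electronic energy, in the gas phase, at ωB97M-V/def2-TZVP//B3LYP-D3(BJ)/def2-SVP. The blind forecast that the 2-fluorophenyl member would have the lower barrier holds: the barrier in electronic energy above the reactant at its lowest located minimum at ωB97M-V/def2-TZVP//B3LYP-D3(BJ)/def2-SVP in the gas phase for the 2-fluorophenyl member, 35.2 kcal/mol, is lower than that for the hydrogen member, 37.9 kcal/mol. As for the size of the gap, the blind forecast of 2.0 kcal/mol for the gap by which the 2-fluorophenyl member would lie below the other, both barriers taken in electronic energy above the reactant at its lowest located minimum at ωB97M-V/def2-TZVP//B3LYP-D3(BJ)/def2-SVP in the gas phase, came out 0.7 kcal/mol too small, which counts as a hit. In the calculation, the barrier in electronic energy above the reactant at its lowest located minimum at ωB97M-V/def2-TZVP//B3LYP-D3(BJ)/def2-SVP in the gas phase of the 2-fluorophenyl member lies 2.7 kcal/mol below that of the hydrogen member.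

What do the two transition states look like? C3 carries the change, and C3-C4 breaks at that atom. C3-C4 at the transition state of the 2-fluorophenyl member, 2.35 Å, is longer than that bond at the transition state of the hydrogen member, 2.16 Å. Now C2-C7, at the other bridgehead, where a hydrogen stands in both members: C2-C7 at the transition state of the hydrogen member, 2.17 Å, is longer than that bond at the transition state of the 2-fluorophenyl member, 2.02 Å. Within the 2-fluorophenyl member, C3-C4 at the transition state of the 2-fluorophenyl member, 2.35 Å, is longer than C2-C7, 2.02 Å. Within the hydrogen member, C3-C4 at the transition state of the hydrogen member, 2.16 Å, and C2-C7, 2.17 Å, are about the same.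

How far has each bond come? Charges are IAO charges and bond orders are Wiberg bond orders in the IAO basis, at B3LYP-D3(BJ)/def2-SVP. For the hydrogen member, C2-C7 and C3-C4 are about equally far along at the transition state of the hydrogen member. As for the place of the saddle point on the path, the transition state is late in both members.

What charge sits on the reacting atoms? At C3, the atom of the change, the charge on C3 at the transition state of the hydrogen member, 0.06 e, is more negative than that at the transition state of the 2-fluorophenyl member, 0.21 e. The other end of that bond gives C4 with a charge of -0.12 e at the transition state of the 2-fluorophenyl member and C4 with a charge of -0.10 e at the transition state of the hydrogen member. Across the other breaking bond, the two members are about the same in the charge on C2 and the charge on C7, all at the transition state.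

Where does the step end? On the side of the products, the reaction energy in electronic energy between the separate, relaxed molecules of the two sides at ωB97M-V/def2-TZVP//B3LYP-D3(BJ)/def2-SVP in the gas phase for the hydrogen member, 25.8 kcal/mol, is higher than that for the 2-fluorophenyl member, 23.2 kcal/mol. With the method behind the geometries, the barrier in electronic energy above the reactant at its lowest located minimum at B3LYP-D3(BJ)/def2-SVP in the gas phase for the 2-fluorophenyl member, 28.1 kcal/mol, is lower than that for the hydrogen member, 32.3 kcal/mol.

Which distance at the transition state goes with the barrier in this pair?

In this pair the lower barrier in electronic energy above the reactant at its lowest located minimum at ωB97M-V/def2-TZVP//B3LYP-D3(BJ)/def2-SVP in the gas phase goes with the shorter C2-C7 distance at the transition state.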